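Which alkene carbon of the substrate lies closer to the cyclopentadiene at the saddle point? The step as drawn is `C1(C)=CC(=CC(/C1=O)=C\NCCNc1c2ccc(cc2ncc1)Cl)/[CH:9]=[CH:3]/C(=O)c1ccc(Cl)cc1.[CH:5]1C[CH:4]=[CH:8][CH:1]=1>>[C@H:9]1(C2C=C(C)C(/C(C=2)=C/NCCNc2c3c(cc(cc3)Cl)ncc2)=O)[C@H:3](C(=O)c2ccc(Cl)cc2)[C@@H:4]2[CH:8]=[CH:1][C@H:5]1C2`. Read left to right, the step is a Diels-Alder reaction. In the substrate, C9 and C3 are joined by a double bond. C3 bears a ketone carbonyl group, whose other side is a chlorinated benzene ring; C9 is bonded to the ring that carries a second ketone, a methyl group and an amine side chain. In the cyclopentadiene, C5-C1 and C8-C4 are the double bonds and C1-C8 is the single bond between them, while a methylene carbon links C4 and C5. Between the reactants and the product, C9-C5 forms and C3-C4 forms; C9-C3, C5-C1 and C8-C4 each drop to a single bond, and C1-C8 becomes double. The two alkene carbons carry different groups. GFN2-xTB provided charges and Wiberg bond orders. Do C9-C5 and C3-C4 differ in length and bond order at the transition state? What happens to the bonds within each partner there? Which partner gives electrons? Geometries and energies were obtained with a neural network potential named OrbMol v2. The potential mimics ωB97M-V with def2-TZVPD. Geometries and energies both carry a correction from a small network trained on related steps at the potential's target DFT level.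

C3-C4 at the transition state, 2.35 Å, is longer than C9-C5, 2.08 Å. The new bonds show a bond order of 0.38 for C9-C5 at the saddle and a bond order of 0.24 for C3-C4. The alkene of the substrate has a bond order of 1.40 for C9-C3. Within the diene carbons, the calculated structure has a bond order of 1.43 for C5-C1, a bond order of 1.39 for C1-C8 and a bond order of 1.50 for C8-C4. On the flow of electrons, the cyclopentadiene has given up electron density at the saddle point, and the substrate has taken up electron density at the saddle point.

How large is the barrier, and where does the step end? Values are gas-phase electronic energy, counted from the complex of both partners. For this step the computation shows an 18.5 kcal/mol barrier. The overall change is a reaction energy that comes to -20.5 kcal/mol between the path's two minima. The barrier is counted from one conformer and arrangement of the partners, and a lower one is not ruled out. The carbonyl group on the alkene lies under the diene (endo), and the other approach is not told here.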